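`C[Si](C)(C)[C:8]#[N+:7][O-:6].C[C:4]1=[CH:1]C1`

Own notes on this step, starting with the ring of the reacting atoms at the transition state: five atoms, C8, N7, O6, C1 and C4, in the reaction `C[Si](C)(C)[C:8]#[N+:7][O-:6].C[C:4]1=[CH:1]C1>>C[Si](C)(C)[C:8]1=[N:7][O:6][C@@H:1]2C[C@:4]12C`.

Three of those atoms come from the nitrile oxide `C[Si](C)(C)[C:8]#[N+:7][O-:6]` and two from the cyclopropene `CC1=CC1`. In the nitrile oxide, C8 carries the trimethylsilyl group and is triple-bonded to N7. N7 bears a formal plus charge, O6 bears a formal minus charge, and N7-O6 is drawn as a single bond. C8 and O6 are the two ends of this chain, and they are the atoms that take new bonds.

In the cyclopropene, C1 and C4 share the double bond of a three-membered ring whose third atom is a methylene carbon. C4 carries the methyl group and C1 carries a hydrogen, so the two alkene carbons differ. Which end of the nitrile oxide goes to which of them? The drawn product settles it: C8 is bonded to C4, and O6 is bonded to C1. The silyl-bearing carbon therefore ends up joined to the methyl-bearing carbon.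

Two bonds form in this step: C8-C4 and O6-C1. C4-C1 drops to a single bond and remains part of the three-membered ring. C8-N7 is triple in the reactant as drawn and double in the product. N7-O6 is drawn single on both sides, and the formal charges on N7 and O6 are gone in the product.

The product is bicyclic: the new heterocycle holds C8, N7, O6, C1 and C4, and it shares C1-C4 with the three-membered ring. C4 now carries four carbons: the methyl carbon, the methylene carbon, C1 and C8. C1 carries O6, the methylene carbon, C4 and its hydrogen. C8 keeps the trimethylsilyl group.

No structure was relaxed in a solvent: each number there rests on single points at the gas-phase geometries and is set against the gas phase; energies are electronic, at B3LYP-D3(BJ)/def2-SVP, the barrier counted from the complex of the two partners; 0.5 kcal/mol or less counts as about the same. For this cycloaddition the calculation finds a barrier of 17.6 kcal/mol in the gas phase. Acetonitrile raises the barrier by 0.5 kcal/mol in the conductor-like model and raises it by 0.6 kcal/mol in SMD: the first counts as about the same as in the gas phase. Toluene raises the barrier by 0.3 kcal/mol in the conductor-like model and raises it by 0.6 kcal/mol in SMD: the first counts as about the same as in the gas phase. In the conductor-like model the barrier comes out about the same in acetonitrile and in toluene: 0.2 kcal/mol apart. By charge is meant the IAO charge. The labelled atoms are C8, N7 and O6 of the nitrile oxide and C1 and C4 of the cyclopropene, and the bonds that change at them are C8-C4, O6-C1, C8-N7, C4-C1 and N7-O6. Signs aside, the labelled atoms bear 0.26 e less charge at the transition state than at the reactant end of the path. In every 100 steps computed alike whose labelled atoms bear over 0.10 e less charge, signs aside, at the transition state, acetonitrile in the conductor-like model lowers the barrier in 31, raises it in 34 and leaves it about the same in 35: this step belongs to the 35 with about the same barrier; in SMD acetonitrile raises this step's barrier.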